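`O=[C:3]=[C:1](F)F.COC(=O)[C:9]#[C:7]C(C)(C)C`

Two bonds have to be made, C1-C7 and C3-C9, in `O=[C:3]=[C:1](F)F.COC(=O)[C:9]#[C:7]C(C)(C)C>>COC(=O)[C:9]1=[C:7](C(C)(C)C)[C:1](F)(F)[C:3]1=O`. No bond has to break outright: as drawn, C1-C3 drops to a single bond and C9-C7 goes from triple to double. As drawn, from left to right, this step is a [2+2] cycloaddition of a ketene with an alkyne to a cyclobutenone. Partner A is `O=[C:3]=[C:1](F)F`, which bears C1 and C3, and partner B is `COC(=O)[C:9]#[C:7]C(C)(C)C`, which bears C7 and C9. C1 bears two fluorine atoms and C3 bears the oxygen; C7 carries the tert-butyl group and C9 the ester group. The new ring joins C1, C3, C9 and C7.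

None of that tells a sceptic what matters here. Which new bond has come further at the saddle point? Where does that point lie between the ends of the path? Which partner gives electrons? How high is the barrier?

Distances are the place to begin, and bond orders must back them up. The charges are IAO charges and the bond orders are of Wiberg's kind, in the IAO basis, at B3LYP-D3(BJ)/def2-SVP. The optimised saddle point has 2.83 Å for C1-C7 and 1.99 Å for C3-C9 at the transition state. For comparison, the finished ring has C1-C7 at 1.53 Å at the product end of the path and C3-C9 at 1.50 Å. A distance says nothing directly about bonding, so the bond orders come next. The saddle point holds C1-C7 with a bond order of 0.07 at the transition state and C3-C9 with a bond order of 0.32. At the transition state, C3-C9 is further along than C1-C7. In numbers of progress, C3-C9 has covered 32% of the way to its product bond order at the transition state, while C1-C7 has covered 8% of the way to its product bond order. And what of C1-C3 and C9-C7, the drawn multiple bonds? The calculation has C1-C3 with a bond order of 1.48 and C9-C7 with a bond order of 2.38.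

Where, then, does this structure stand on the path? On average the two forming bonds stand at 20% of their change in bond order, and the saddle point is early. What motion carries it across? It has a single imaginary frequency of 298i cm-1, and of the stretching of the two forming bonds in the imaginary mode, C3-C9 makes up 96%.

Which way do electrons go? The frontier orbitals offer a first test: the gap from the HOMO of partner B to the LUMO of partner A at B3LYP-D3(BJ)/def2-SVP, 4.6 eV, is smaller than the gap from the HOMO of partner A to the LUMO of partner B at B3LYP-D3(BJ)/def2-SVP, 5.6 eV. The charges give the direct test. Partner B has given up 0.22 e of charge at the transition state.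

Only the energies remain. What follows is free energy (harmonic, 1 atm) at ωB97M-V/def2-TZVP on geometries from B3LYP-D3(BJ)/def2-SVP in the gas phase, with each barrier counted from the complex of the two partners, wherever nothing else is named. The step has a barrier that comes to 12.5 kcal/mol in free energy (harmonic, 1 atm) above the complex of the two partners at ωB97M-V/def2-TZVP//B3LYP-D3(BJ)/def2-SVP in the gas phase. Where does it end? The path closes with a -63.7 kcal/mol reaction energy in free energy (harmonic, 1 atm) between the minima at the two ends of the path at ωB97M-V/def2-TZVP//B3LYP-D3(BJ)/def2-SVP in the gas phase.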